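I start with the drawing: `C[N:1]=[N+:3]=[N-:7].Clc1cccc([C:8]#[CH:2])c1>>C[n:1]1[n:3][n:7][c:8](-c2cccc(Cl)c2)[cH:2]1`. A methyl group sits on N1, at one end of the chain N1, N3, N7. On the alkyne, C2 carries a hydrogen and C8 carries the ring with its chlorine. N1-C2 forms and N7-C8 forms, so two new bonds close the product ring. That ring has five atoms, and the methyl group and the chlorophenyl group both stay on it.

The step drawn here, read from left to right, is a 1,3-dipolar cycloaddition of an azide to an alkyne.

How high should this be? The forecaster judged the azide a poor dipole and the alkyne only weakly activated. It reasoned that distorting a linear azide and a linear alkyne would cost energy before the new bonds paid it back. It thought the conjugating aryl group would lower the barrier slightly. For the energy of the whole step, it reasoned that two pi bonds would be traded for two sigma bonds. It expected the new ring to favour a strongly negative reaction energy.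

Now I fix my terms. The setting, unless another is named: electronic energy, ωB97M-V/def2-TZVP//B3LYP-D3(BJ)/def2-SVP, the gas phase, with a barrier measured from the separated molecules.

I take the bare climb first. The calculation finds a 20.1 kcal/mol barrier in electronic energy above the separated molecules at ωB97M-V/def2-TZVP//B3LYP-D3(BJ)/def2-SVP in the gas phase. The blind forecast of 24.0 kcal/mol for the barrier in electronic energy above the separated molecules at ωB97M-V/def2-TZVP//B3LYP-D3(BJ)/def2-SVP in the gas phase proved 3.9 kcal/mol too high.

Next I add the zero-point term. That brings a 20.8 kcal/mol barrier in electronic energy with zero-point energy above the separated molecules at ωB97M-V/def2-TZVP//B3LYP-D3(BJ)/def2-SVP in the gas phase. Enthalpy is my next stop, with a 20.5 kcal/mol barrier in enthalpy above the separated molecules at ωB97M-V/def2-TZVP//B3LYP-D3(BJ)/def2-SVP in the gas phase. Then comes free energy, and I write down a 32.4 kcal/mol barrier in free energy (harmonic, 1 atm) above the separated molecules at ωB97M-V/def2-TZVP//B3LYP-D3(BJ)/def2-SVP in the gas phase. At B3LYP-D3(BJ)/def2-SVP in the gas phase, free energy (harmonic, 1 atm) in place of electronic energy raises the barrier, counted from the separated molecules, by 12.3 kcal/mol.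

The treatment after Grimme gives each vibration an entropy between that of a harmonic oscillator and that of a free rotor, nearer the rotor the softer the vibration, and it leaves zero-point energy and enthalpy harmonic. With it I get a 33.5 kcal/mol barrier in free energy (low modes after Grimme, 1 atm) above the separated molecules at ωB97M-V/def2-TZVP//B3LYP-D3(BJ)/def2-SVP in the gas phase.

The standard state is my last switch. The harmonic route then gives a 30.5 kcal/mol barrier in free energy (harmonic, 1 M) above the separated molecules at ωB97M-V/def2-TZVP//B3LYP-D3(BJ)/def2-SVP in the gas phase. The Grimme route gives a 31.6 kcal/mol barrier in free energy (low modes after Grimme, 1 M) above the separated molecules at ωB97M-V/def2-TZVP//B3LYP-D3(BJ)/def2-SVP in the gas phase.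

Now I move the zero to the complex of the two partners. From there I count a 23.8 kcal/mol barrier in electronic energy above the complex of the two partners at ωB97M-V/def2-TZVP//B3LYP-D3(BJ)/def2-SVP in the gas phase. The same start gives a 26.5 kcal/mol barrier in free energy (harmonic, 1 atm) above the complex of the two partners at ωB97M-V/def2-TZVP//B3LYP-D3(BJ)/def2-SVP in the gas phase. Counted from the complex of the two partners the barrier in electronic energy at B3LYP-D3(BJ)/def2-SVP in the gas phase is 5.2 kcal/mol higher than counted from the separated molecules. The depth of the complex is no sharp number here: in a double-zeta basis close partners borrow each other's basis functions, and that lowers both the complex and the transition state by a few kcal/mol against the separated molecules.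

Where does the step lead? The path ends at a reaction energy of -72.9 kcal/mol in electronic energy between the minima at the two ends of the path at ωB97M-V/def2-TZVP//B3LYP-D3(BJ)/def2-SVP in the gas phase. The geometry level gives a reaction energy of -71.3 kcal/mol in electronic energy between the minima at the two ends of the path at B3LYP-D3(BJ)/def2-SVP in the gas phase. The relaxed molecules give a reaction energy of -76.5 kcal/mol in electronic energy between the separate, relaxed molecules of the two sides at ωB97M-V/def2-TZVP//B3LYP-D3(BJ)/def2-SVP in the gas phase. The blind forecast of -62.0 kcal/mol for the reaction energy in electronic energy between the separate, relaxed molecules of the two sides at ωB97M-V/def2-TZVP//B3LYP-D3(BJ)/def2-SVP in the gas phase proved 14.5 kcal/mol too high.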